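`CCC[C:2]#[N+:5][S-:8].C[CH:3]=[CH2:6]`

The bonds to be made are C2-C3 and S8-C6, and the bonds that lose order are C2-N5 and C3-C6, all in `CCC[C:2]#[N+:5][S-:8].C[CH:3]=[CH2:6]>>CCC[C:2]1=[N:5][S:8][CH2:6][C@@H:3]1C`. As drawn, from left to right, this step is a 1,3-dipolar cycloaddition of a nitrile sulfide to an alkene.

What does each molecule bring? The left partner, `CCC[C:2]#[N+:5][S-:8]`, holds a chain of three heavy atoms that react or carry charge: C2, N5 and S8, in that sequence. C2 is triply bonded to N5 and carries a propyl group. N5 bears a formal positive charge, and S8, at the end of the chain, bears a formal negative charge. The right partner, `[CH2:6]=[CH:3]C`, is propene. C3 and C6 share its double bond: C3 carries a methyl group and one hydrogen, and C6 is the methylene end with two hydrogens. Neither partner holds a ring as drawn.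

Which end meets which? As drawn, C2 bonds to C3, the alkene carbon with the methyl group, and S8 bonds to C6, the methylene end. The carbon with the propyl group is thus joined to the carbon with the methyl group. N5 gains no new neighbour.

What becomes of the multiple bonds? C2-N5 drops to a double bond, and C3-C6 drops to a single bond. No bond breaks as drawn, and no hydrogen changes its place.

What is new in the product? `CCC[C:2]1=[N:5][S:8][CH2:6][C@@H:3]1C` is a five-membered ring of three carbons, one nitrogen and one sulfur, and it has no formal charges. C3 is now a stereocentre, drawn in one configuration.

Both barriers count from the separated molecules, at B3LYP-D3(BJ)/def2-SVP, with geometries and harmonic frequencies of that level, as ideal gases at 298.15 K and 1 atm each; in this class two molecules meet at the saddle point. Added here are the changes in zero-point energy and thermal enthalpy and the entropy term, which is minus the temperature times the change in entropy. The barrier goes from 6.1 kcal/mol in electronic energy to 19.4 kcal/mol in free energy: by +13.3 kcal/mol. By itself the entropy term is +12.8 kcal/mol: two molecules that moved freely are one unit at the saddle point, and that motion is now vibration.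

Four in five of 491 counted reactions of the class show a correction from +12.2 kcal/mol to +14.8 kcal/mol, median +13.3 kcal/mol; here it lies inside that range. A margin of 1.5 kcal/mol around the electronic barrier plus 13.3 kcal/mol took in at least four in five of these reactions: keep it for a further reaction. Here: 6.1 kcal/mol plus 13.3 kcal/mol makes 19.4 kcal/mol, against 19.4 kcal/mol computed: 0.0 kcal/mol apart, inside the margin.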